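I start with the frontier orbitals of the two molecules in this reaction: `Fc1c(F)c(F)c([C:3]#[N+:9][CH2-:7])c(F)c1F.C[N:1]=[CH2:5]>>C[N:1]1[CH2:7][N:9]=[C:3](c2c(F)c(F)c(F)c(F)c2F)[CH2:5]1`. Here partner A is `[CH2-:7][N+:9]#[C:3]c1c(F)c(F)c(F)c(F)c1F`, which bears C3, C7 and N9, and partner B is `[CH2:5]=[N:1]C`, which bears N1 and C5. The calculation places the HOMO of partner A at -5.9 eV at B3LYP-D3(BJ)/def2-SVP and the LUMO of partner A at -2.2 eV at B3LYP-D3(BJ)/def2-SVP. The other molecule has the HOMO of partner B at -6.9 eV at B3LYP-D3(BJ)/def2-SVP and the LUMO of partner B at -0.3 eV at B3LYP-D3(BJ)/def2-SVP. Which filled orbital sits closer to which empty one? The gap from the HOMO of partner B to the LUMO of partner A at B3LYP-D3(BJ)/def2-SVP, 4.6 eV, is smaller than the gap from the HOMO of partner A to the LUMO of partner B at B3LYP-D3(BJ)/def2-SVP, 5.6 eV.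

As drawn, from left to right, this step is a 1,3-dipolar cycloaddition of a nitrile ylide to an imine.

Now to the drawing, the way I would read it before planning anything. In partner A, C3 carries a benzene ring with five fluorine atoms on it, and N9 links C3 to C7. The drawing puts a plus charge on N9 and a minus charge on C7, which is a methylene end. In partner B, N1 carries a methyl group and is double-bonded to C5, the other methylene end. Two bonds have to form: C3-C5 and C7-N1. The product is a five-membered ring. C5-N1 drops to a single bond, and C3-N9 drops from a triple to a double bond. The methyl group and the fluorinated ring stay where they are.

That leaves me with some plain questions. Does anything stop halfway along the path? How long are the new bonds at the saddle point, and how far has each come? Which partner gives up charge? How high is the climb, and where does the step end?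

The path has a single stage. The optimised saddle point has 2.33 Å for C3-C5 and 2.34 Å for C7-N1 at the transition state. In the finished ring the calculation has C3-C5 measuring 1.53 Å at the product end of the path and C7-N1 measuring 1.46 Å.

To judge progress I need a yardstick: by bond order is meant the Wiberg bond order in the IAO basis, by charge the IAO charge, at B3LYP-D3(BJ)/def2-SVP. The bond order of C3-C5 at the transition state, 0.28, and that of C7-N1, 0.23, are about the same. On average the two forming bonds stand at 26% of their change in bond order at the transition state, and the saddle point is early. The bonds already present in the partners show a bond order of 1.70 for C5-N1 at the transition state and a bond order of 1.52 for C7-N9.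

As for the flow of charge, partner A has given up 0.11 e of charge at the transition state, and partner B has taken up 0.11 e of charge at the transition state.

Next comes the cost of the step. What follows is electronic energy at ωB97M-V/def2-TZVP on geometries from B3LYP-D3(BJ)/def2-SVP in the gas phase, with each barrier counted from the separated molecules, wherever nothing else is named. The calculation gives a 4.4 kcal/mol barrier in electronic energy above the separated molecules at ωB97M-V/def2-TZVP//B3LYP-D3(BJ)/def2-SVP in the gas phase. What does a continuum of acetonitrile do to that climb? At B3LYP-D3(BJ)/def2-SVP, in electronic energy, the SMD (solvation model based on density) continuum model of acetonitrile in place of the gas phase raises the barrier, counted from the separated molecules, by 1.2 kcal/mol. Where does the step end? The ring lies at a reaction energy that comes to -67.9 kcal/mol in electronic energy between the separate, relaxed molecules of the two sides at ωB97M-V/def2-TZVP//B3LYP-D3(BJ)/def2-SVP in the gas phase.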